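Faced with `[N-:1]=[N+:8]=[O:9].COc1ccc([C:5]#[CH:2])cc1>>COc1ccc(-[c:5]2[n:1][n:8][o:9][cH:2]2)cc1`, the forecaster thought of a dipole adding across a triple bond in one transition state. The step drawn here, read from left to right, is a 1,3-dipolar cycloaddition of nitrous oxide to an alkyne. Here partner A is `[N-:1]=[N+:8]=[O:9]`, which bears N1, N8 and O9, and partner B is `[CH:2]#[C:5]c1ccc(OC)cc1`, which bears C2 and C5. The chain of partner A runs from N1 through N8 to O9, with a formal negative charge on N1 and a formal positive charge on N8. Partner B ends in a triple bond between C2 and C5: C2 carries a hydrogen, and C5 carries the para-methoxyphenyl ring. Two bonds form, O9-C2 and N1-C5, so the oxygen end of the chain goes to the terminal carbon and the nitrogen end goes to the carbon that bears the aryl group. The product is a five-membered ring made of C5, N1, N8, O9 and C2, with the aryl group on C5 and the hydrogen on C2.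

The forecaster judged partner A to be a reluctant dipole with low frontier orbitals. The forecaster pictured the linear frame of the chain as a cost, since it would have to bend considerably to reach the bonding geometry. The forecaster reasoned that partner A should act mainly as the electrophile. It expected the para-methoxyphenyl group on C5 to help by raising the occupied frontier orbital of the alkyne. It also expected the conjugation of the aryl ring with the triple bond to be partly sacrificed, and it thought the alkyne a stiff partner. From these costs the forecaster inferred a figure for the barrier above the weakly bound complex.

The two new bonds were thought to differ. The forecaster argued that the oxygen end should be the most electrophilic site of the dipole, which is probably mistaken, since the electrophilic end of nitrous oxide is normally the terminal nitrogen. It reasoned that C2 should carry the largest share of the occupied orbital of the alkyne, since the aryl group would stabilize positive charge at C5 and not at C2. It guessed a figure for each new bond at the transition state, with O9-C2 the shorter of the two. The forecaster judged the product ring to be not strongly stabilized and the step to be only moderately exothermic. It expected the transition state to fall in the middle of the path.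

Three questions come next: how high the saddle point lies, how long the two new bonds are there, and how far along the path it has come. The level is ωB97M-V/def2-TZVP//B3LYP-D3(BJ)/def2-SVP in the gas phase, the energies are given in electronic energy and a barrier is counted from the complex of the two partners, unless something else is named. On the frontier orbitals, the gap from the HOMO of partner B to the LUMO of partner A at B3LYP-D3(BJ)/def2-SVP, 5.5 eV, is smaller than the gap from the HOMO of partner A to the LUMO of partner B at B3LYP-D3(BJ)/def2-SVP, 8.6 eV. How high is the saddle point? Keeping the structures of the saddle point and of the minima on both sides as B3LYP-D3(BJ)/def2-SVP gave them, the barrier in electronic energy above the complex of the two partners in the gas phase is 28.1 kcal/mol at B3LYP-D3(BJ)/def2-SVP, 26.0 kcal/mol at B3LYP-D3(BJ)/6-31G(d), 29.9 kcal/mol at PBE0-D3(BJ)/def2-TZVP, 34.6 kcal/mol at ωB97X-D/def2-TZVP and 32.3 kcal/mol at ωB97M-V/def2-TZVP. The blind forecast of 32.0 kcal/mol for the barrier in electronic energy above the complex of the two partners at ωB97M-V/def2-TZVP//B3LYP-D3(BJ)/def2-SVP in the gas phase lies 0.3 kcal/mol under the calculated value and counts as a hit.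

The surroundings come next. At B3LYP-D3(BJ)/def2-SVP, in electronic energy, a conductor-like polarizable continuum model of toluene in place of the gas phase raises the barrier, counted from the separated molecules, by 1.2 kcal/mol. At B3LYP-D3(BJ)/def2-SVP, in electronic energy, a conductor-like polarizable continuum model of acetonitrile in place of the gas phase raises the barrier, counted from the separated molecules, by 2.2 kcal/mol. The energy balance of the whole step is a -42.2 kcal/mol reaction energy between the minima at the two ends of the path, in electronic energy at ωB97M-V/def2-TZVP//B3LYP-D3(BJ)/def2-SVP in the gas phase.

The geometry of the saddle point gives the next answers. The optimised structure has O9-C2 measuring 2.11 Å at the transition state. The forecast of 2.05 Å for O9-C2 is 0.06 Å shorter than the calculated value and counts as a hit. The other new bond appears in the same structure as N1-C5 measuring 2.09 Å. The forecast of 2.35 Å for N1-C5 is 0.26 Å longer than the calculated value. In the finished ring the calculation has O9-C2 measuring 1.33 Å at the product end of the path and N1-C5 measuring 1.38 Å.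

How far along is the saddle point? Bond orders are Wiberg bond orders in the IAO basis and charges are IAO charges, at B3LYP-D3(BJ)/def2-SVP. The new bonds stand there as O9-C2 with a bond order of 0.30 at the transition state and N1-C5 with a bond order of 0.35. Along the old skeleton the same structure has O9-N8 with a bond order of 1.43, N8-N1 with a bond order of 2.14 and C2-C5 with a bond order of 2.41. O9-C2 stands at 25% of its change in bond order, and N1-C5 stands at 29% of its change in bond order. At the transition state, N1-C5 and O9-C2 are about equally far along, with a synchronicity of 0.92 at the transition state. The path runs in one stage. The two forming bonds have made 27% of their change in bond order on average at the transition state. The blind forecast that the transition state would be central does not hold: this is an early transition state.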